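Six reacting atoms make the ring in which the bonds change, and their labels stand in the reaction as drawn: `N#C[c:8]1[cH:9][cH:1]o[cH:3]1.O=C/[CH:5]=[CH:4]/c1ccco1>>N#C[C:8]1=[CH:9][C@H:1]2O[C@@H:3]1[C@@H:4](c1ccco1)[C@@H:5]2C=O`. As drawn, from left to right, this step is a Diels-Alder reaction. What can be read off the structures? C1 and C3 are the carbons next to oxygen in the furan ring that bears the cyano group on C8. C5 carries the formyl group, and C4 carries the other furan ring. C1-C5 and C3-C4 form. C5-C4 drops to a single bond, C1-C9 and C8-C3 drop to single bonds, and C9-C8 rises to a double bond. The saddle point between the two ends is exo, with the formyl group s-cis to the reacting C5-C4 double bond.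

How high does that saddle point stand? One saddle point can carry several numbers, all correct, so each must state what it counts. Does the step end beneath its start?

The terms have to be fixed: unless something else is named, barriers are counted from the separated molecules and given in electronic energy, in the gas phase, at ωB97M-V/def2-TZVP//B3LYP-D3(BJ)/def2-SVP. This step has a barrier of 22.1 kcal/mol in electronic energy above the separated molecules at ωB97M-V/def2-TZVP//B3LYP-D3(BJ)/def2-SVP in the gas phase.

What does zero-point energy do to that value? The step has a barrier of 23.1 kcal/mol in electronic energy with zero-point energy above the separated molecules at ωB97M-V/def2-TZVP//B3LYP-D3(BJ)/def2-SVP in the gas phase. At B3LYP-D3(BJ)/def2-SVP in the gas phase, electronic energy with zero-point energy in place of electronic energy moves the barrier, counted from the separated molecules, by 1.0 kcal/mol: the two values count as about the same.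

And enthalpy? Here the step has a barrier of 22.6 kcal/mol in enthalpy above the separated molecules at ωB97M-V/def2-TZVP//B3LYP-D3(BJ)/def2-SVP in the gas phase.

What of free energy? The step carries a barrier of 36.6 kcal/mol in free energy (harmonic, 1 atm) above the separated molecules at ωB97M-V/def2-TZVP//B3LYP-D3(BJ)/def2-SVP in the gas phase. At B3LYP-D3(BJ)/def2-SVP in the gas phase, free energy (harmonic, 1 atm) in place of electronic energy raises the barrier, counted from the separated molecules, by 14.5 kcal/mol.

Are the soft vibrations treated soundly by that harmonic count? The treatment of low modes after Grimme gives each vibration an entropy between that of a harmonic oscillator and that of a free rotor, the softer the vibration the closer to the rotor, while zero-point energy and enthalpy stay harmonic. With that treatment the step carries a barrier of 37.4 kcal/mol in free energy (low modes after Grimme, 1 atm) above the separated molecules at ωB97M-V/def2-TZVP//B3LYP-D3(BJ)/def2-SVP in the gas phase.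

The standard state is still open. In the harmonic case the step has a barrier of 34.7 kcal/mol in free energy (harmonic, 1 M) above the separated molecules at ωB97M-V/def2-TZVP//B3LYP-D3(BJ)/def2-SVP in the gas phase. With the low modes after Grimme it has a barrier of 35.5 kcal/mol in free energy (low modes after Grimme, 1 M) above the separated molecules at ωB97M-V/def2-TZVP//B3LYP-D3(BJ)/def2-SVP in the gas phase.

Where does the step lead? The path shows a reaction energy of 5.8 kcal/mol in electronic energy between the minima at the two ends of the path at B3LYP-D3(BJ)/def2-SVP in the gas phase. It also shows a reaction energy of -3.6 kcal/mol in electronic energy between the minima at the two ends of the path at ωB97M-V/def2-TZVP//B3LYP-D3(BJ)/def2-SVP in the gas phase.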